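I start with the drawing: `CC(=O)[C:3]#[N+:4][O-:1].C[C:7]#[C:8]C1CCC1>>CC(=O)[c:3]1[n:4][o:1][c:8](C2CCC2)[c:7]1C`. I read the reacting atoms one at a time. C3 carries the acetyl group, whose carbonyl carbon is joined straight to it. C3 is also triple-bonded to N4. N4 bears the formal positive charge and is joined to O1, which bears the formal negative charge. C7 carries a methyl group. C8 carries the cyclobutyl ring. C7 and C8 are joined by a triple bond. Partner A is `CC(=O)[C:3]#[N+:4][O-:1]`, which bears O1, C3 and N4, and partner B is `C[C:7]#[C:8]C1CCC1`, which bears C7 and C8. As drawn, from left to right, this step is a 1,3-dipolar cycloaddition of a nitrile oxide to an alkyne.

I pair the atoms next. C3-C7 is a new bond. O1-C8 is a new bond. Those are the two bonds that form, and the drawing breaks none. The acetyl group stays on C3, the methyl group stays on C7 and the cyclobutyl ring stays on C8.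

What would one expect from the structures alone? The forecaster reasoned that neither the methyl group nor the cyclobutyl ring would polarize the alkyne strongly. It concluded that the two new bonds should be equally far along at the transition state. The forecaster assumed that carbon-carbon bonds would form at longer separations than carbon-oxygen bonds. The forecaster reasoned that an internal alkyne would pay a further cost in the barrier. It expected the acetyl group to lower the barrier a little by improving the orbital match.

Now I go to the saddle point. The optimised structure has a single imaginary frequency of 373i cm-1. I take the two gaps next. The saddle point shows lengths of 2.27 Å for C3-C7 and 2.47 Å for O1-C8 at the transition state. The forecast of 2.25 Å for C3-C7 is 0.02 Å shorter than the calculated value and counts as a hit. The forecast of 2.15 Å for O1-C8 is 0.32 Å shorter than the calculated value. What does the other end show? There I find C3-C7 at 1.44 Å at the product end of the path and O1-C8 at 1.36 Å.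

I want bond orders now. By bond order is meant the Wiberg bond order in the IAO basis, by charge the IAO charge, at B3LYP-D3(BJ)/def2-SVP. The bond order of C3-C7 at the transition state, 0.25, is larger than that of O1-C8, 0.15. How far has each bond come? C3-C7 stands at 21% of its change in bond order at the transition state, and O1-C8 stands at 13% of its change in bond order. This is an early transition state. Is there an intermediate on the way? The path has a single stage. As for the sequence, along the path O1-C8 lags behind C3-C7. The calculation also reports a synchronicity of 0.78 at the transition state. The blind forecast that the two bonds would be equally far along at the transition state has the numbers leaning against it: they put C3-C7 ahead, though not by enough on every measure for a firm call.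

Which partner gives electrons? Partner B has given up 0.08 e of charge at the transition state, and partner A has taken up 0.08 e of charge at the transition state.

Now the energy. What follows is electronic energy at ωB97M-V/def2-TZVP on geometries from B3LYP-D3(BJ)/def2-SVP in the gas phase wherever nothing else is named, with each barrier counted from the complex of the two partners. For the height of this step, I take a barrier in electronic energy above the complex of the two partners at ωB97M-V/def2-TZVP//B3LYP-D3(BJ)/def2-SVP in the gas phase that comes to 20.5 kcal/mol. The blind forecast of 12.5 kcal/mol for the barrier in electronic energy above the complex of the two partners at ωB97M-V/def2-TZVP//B3LYP-D3(BJ)/def2-SVP in the gas phase lies 8.0 kcal/mol under the calculated value.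

What does it cost to bend each partner into shape? The electronic distortion energy of partner A at B3LYP-D3(BJ)/def2-SVP in the gas phase, 16.9 kcal/mol, is larger than that of partner B, 7.2 kcal/mol. I put the costs beside the attraction between the bent partners. The 16.9 kcal/mol of electronic energy to distort partner A, the 7.2 kcal/mol of electronic energy to distort partner B and the electronic interaction energy of -15.6 kcal/mol between them add up to the barrier of 8.5 kcal/mol in electronic energy above the separated molecules at B3LYP-D3(BJ)/def2-SVP in the gas phase.

Where does the step end? The path closes with a -81.1 kcal/mol reaction energy in electronic energy between the minima at the two ends of the path at ωB97M-V/def2-TZVP//B3LYP-D3(BJ)/def2-SVP in the gas phase.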